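How high is the barrier in each of the three molecules you sent me? I went through them one at a time, and this note keeps to the same order. The neural network potential OrbMol v2 supplied both energies and geometries. I start from the drawings and come to the energies at the end, and the atom labels on the drawings are the ones I use throughout. The step, each time, is a turn about the bond between two aromatic rings, through the plane. For each molecule, find the moving part first, then read the atoms on both sides of it, then follow those atoms through the path.

The first is `C([c:4]1c(c[n:7][n:5]1-[c:8]1[c:3](cc(Cl)c(Cl)[cH:6]1)C)C(=O)NS(c1ccccc1)(=O)=O)([F:2])(F)F`, case A. Its moving part, N5-C8, joins a benzene ring carrying two chlorine atoms to a five-membered ring with two adjacent nitrogens, N5 and N7. Away from the axis, that five-membered ring carries an amide whose nitrogen sits on a sulfonyl group with a phenyl ring. Of the four atoms beside the axis of case A, N7 is bare, C4 bears a trifluoromethyl group, C6 bears a hydrogen and C3 bears a methyl group. At the transition state C4 of case A faces C6 and N7 faces C3. At the start the twist of one ring against the other of case A is about 70°, at the transition state 3°, at the end about 80°. Where C4 of case A passes C6, the nearest approach is F2···H6 at 2.12 Å.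

The second is `c1(ccc(C#N)cc1)/C=[CH:15]/[c:11]1nc2c([c:13]([n:10]1-[c:9]1[c:12](C)ccc(C)[cH:16]1)=O)cccn2`, case B. Here N10-C9 joins a benzene ring with a further methyl group, away from the axis, to a six-membered ring fused to a pyridine ring. The chain on C11 runs on to a benzene ring carrying a cyano group. Next to the axis of case B, C11 bears an alkene or imine carbon, C13 bears a carbonyl oxygen, C12 bears a methyl group and C16 bears a hydrogen. At the transition state C11 of case B faces C16 and C13 faces C12. The twist of one ring against the other of case B reads 4° at the saddle, against about 80° at the start and about 75° at the end. Where C11 of case B passes C16, the nearest approach is C15···H16 at 2.33 Å.

The third is `C1Sc2[n:21][c:18]([c:22](n2C1)/[CH:17]=N/N/C(=N\[H])N)-[c:24]1[cH:20]c(s[c:19]1C)C`, case C. Here C18-C24 joins a thiophene ring to a five-membered ring, which is fused to a second five-membered ring holding a sulfur atom. A further methyl group sits on the far side of the thiophene sulfur, and the chain on C22 runs through two nitrogens to a guanidine group. Next to the axis of case C, C22 bears an alkene or imine carbon, N21 is bare, C19 bears a methyl group and C20 bears a hydrogen. Going through the plane brings C22 of case C past C20 and N21 past C19. The angle between the two ring planes of case C moves from about 40° through 2° at the saddle point to about 40°. Where C22 of case C passes C20, H17···H20 closes to 1.87 Å at the transition state.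

One saddle point was located for each molecule, and more may exist. Those are the three paths I have in hand. The potential stands in for ωB97M-V with def2-TZVPD. Now set the drawings side by side before reading the energies. The molecules differ in more than the groups next to the axis. Case A and case B turn a benzene ring, and case C turns a thiophene ring. How do the barriers rank?

Energies are gas-phase electronic energy, measured from the starting minimum. The energies give a saddle point 12.2 kcal/mol above the start for case A and a climb of 25.9 kcal/mol to the saddle point for case B. The third path carries a 2.9 kcal/mol barrier for case C. A single starting conformer stands behind each barrier. The ends of the paths can be read in the same way. The end minus the start of case A comes to 0.6 kcal/mol, and the two count as level. The end minus the start of case B comes to 0.5 kcal/mol, and the two count as level. The end of case C lies at 0.0 kcal/mol against the start, which counts as level. From the lowest barrier to the highest the order is case C, case A, case B.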